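In `CO[C:1](=[CH2:9])[O:6][CH2:4][C:2](C(=O)N(C)C)=[CH2:5]>>CO[C:1]([CH2:9][CH2:5][C:2](C(=O)N(C)C)=[CH2:4])=[O:6]` the new bond C9-C5 forms and O6-C4 breaks. The chain that carries these changes can be read off the drawing: C9 is a methylene end on C1, O6 links C1 to C4, C4 is joined to C2, and C5 is a methylene end on C2. Along this chain, C1-O6 rises to a double bond and C4-C2 rises to a double bond, while C9-C1 drops to a single bond and C2-C5 drops to a single bond. In the product, C1 belongs to an ester group and C4 is the new methylene end on C2. This reaction carries a dimethylcarbamoyl group on C2. Its partner, `[CH2:9]=[C:1](OC)[O:6][CH2:4][C:2](=[CH2:5])c1ccc(Br)cc1`, carries a 4-bromophenyl group in that position and differs in nothing else. C2 stands in neither C9-C5 nor O6-C4, yet it is bonded to C5 and to C4, so the varied group sits next to one end of each. What does this exchange do to the barrier? What happens to the balance between the two bonds at the transition state? Barriers are counted from the reactant at its lowest located minimum; unless something else is named they are given in electronic energy, in the gas phase, at ωB97M-V/def2-TZVP//B3LYP-D3(BJ)/def2-SVP. For this pair, from the dimethylcarbamoyl member to the 4-bromophenyl member the barrier in electronic energy above the reactant at its lowest located minimum at ωB97M-V/def2-TZVP//B3LYP-D3(BJ)/def2-SVP in the gas phase goes up by 1.3 kcal/mol, from 24.3 kcal/mol to 25.6 kcal/mol. A second comparison stands beside it: the barrier in electronic energy above the reactant at its lowest located minimum at B3LYP-D3(BJ)/def2-SVP in the gas phase for the dimethylcarbamoyl member, 18.5 kcal/mol, is lower than that for the 4-bromophenyl member, 20.5 kcal/mol. Now the transition states, in each of which the reacting atoms form a ring of six atoms, a boat. By bond order is meant the Wiberg bond order in the IAO basis, at B3LYP-D3(BJ)/def2-SVP. How far has the forming bond C9-C5 come in each member? The share of its change in bond order that C9-C5 has made at the transition state of the dimethylcarbamoyl member, 37%, is larger than that at the transition state of the 4-bromophenyl member, 27%. And the breaking bond O6-C4? The share of its change in bond order that O6-C4 has made at the transition state of the dimethylcarbamoyl member, 35%, is smaller than that at the transition state of the 4-bromophenyl member, 46%. Within each member, C9-C5 and O6-C4 are about equally far along at the transition state of the dimethylcarbamoyl member, while O6-C4 is further along than C9-C5 at the transition state of the 4-bromophenyl member. How evenly do the two bonds change? The synchronicity at the transition state of the 4-bromophenyl member, 0.73, is smaller than that at the transition state of the dimethylcarbamoyl member, 0.97. For the pair of bonds, the mean share of their change in bond order that the two forming and breaking bonds have made at the transition state of the dimethylcarbamoyl member, 36%, and that at the transition state of the 4-bromophenyl member, 37%, are about the same. On the place of the saddle point along the path, the transition state is early in both members. The two paths end at `[CH2:4]=[C:2]([CH2:5][CH2:9][C:1](=[O:6])OC)C(=O)N(C)C` and at `[CH2:4]=[C:2]([CH2:5][CH2:9][C:1](=[O:6])OC)c1ccc(Br)cc1`. What reaction energy does each end point have? The reaction energy in electronic energy between the separate, relaxed molecules of the two sides at ωB97M-V/def2-TZVP//B3LYP-D3(BJ)/def2-SVP in the gas phase for the dimethylcarbamoyl member, -39.1 kcal/mol, is lower than that for the 4-bromophenyl member, -37.3 kcal/mol. Does the barrier go along with the share of its change in bond order that C9-C5 has made at the transition state?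
In this pair the lower barrier in electronic energy above the reactant at its lowest located minimum at ωB97M-V/def2-TZVP//B3LYP-D3(BJ)/def2-SVP in the gas phase goes with the larger share of its change in bond order that C9-C5 has made at the transition state.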